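Start with what hangs on the reacting atoms in `CC[C:8](C)=[C:2]=O.CC(C)C=[C:5]=[O:4]>>CC[C@@:8]1(C)[C:2](=O)[O:4]/[C:5]1=C\C(C)C`. On the left stands ethyl methyl ketene, `CC[C:8](C)=[C:2]=O`. Its end carbon C8 carries an ethyl group and a methyl group and no hydrogen, and it is double-bonded to the central carbon C2, which has its own oxygen at the other end. Beside it stands isopropyl ketene, `CC(C)C=[C:5]=[O:4]`. Here the central carbon is C5 and its oxygen is O4, while the end carbon carries one hydrogen and an isopropyl group. That end carbon has no label, and it takes on no new bond. The product is `CC[C@@]1(C)C(=O)O/C1=C\C(C)C`.

As drawn, from left to right, this step is a [2+2] cycloaddition of two ketenes to a 4-alkylidene beta-lactone (the diketene type).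

Two bonds form, and each runs from one ketene to the other. C8-C5 forms between the alkyl-bearing end carbon of ethyl methyl ketene and the central carbon of isopropyl ketene, so this new bond joins carbon to carbon. C2-O4 forms between the central carbon of ethyl methyl ketene and the oxygen of isopropyl ketene, so this new bond joins carbon to oxygen. C8-C2 drops to a single bond, and C5-O4 drops to a single bond. So the two ketenes use different double bonds: ethyl methyl ketene gives up its carbon-carbon double bond and keeps its carbon-oxygen one, and isopropyl ketene gives up its carbon-oxygen double bond and keeps its carbon-carbon one. No atom leaves, and every atom of both ketenes ends up in the one product.

The product carries a four-membered ring. Going round it, the members are C8, C2, O4 and C5, and each ketene supplies a neighbouring pair of them. C8 now has four different partners: the ethyl group, the methyl group, C2 and C5. It is drawn with one defined configuration. C2 has its oxygen as a carbonyl group and is linked to O4, which makes the ester group of the ring. C5 is linked to O4 and is double-bonded to the carbon with the hydrogen and the isopropyl group, and that carbon lies outside the ring.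

Energies are electronic, at B3LYP-D3(BJ)/def2-SVP in the gas phase, counted from the complex of the two partners; how far a bond has come means the share made of its change in Wiberg bond order between the path's two ends. 19.7 kcal/mol is the barrier, -28.8 kcal/mol the reaction energy. The saddle point has C8-C5 at 1.67 Å (bond order 0.69) and C2-O4 at 2.44 Å (bond order 0.13). There the two forming bonds have come 42% of their way on the mean; in its class, 251 steps computed alike, the median is 33% and eight of ten lie between 26% and 44%: this step lies inside that span. Cut in two at their median reaction energy, -30.8 kcal/mol, these steps part so: the more downhill half has its saddle points at a median of 28%, the other half at 39%: in this class the bonds have come less far at the saddle points of the more downhill steps; this step is of the less downhill half. Its class beside two others computed alike, in the order of their median reaction energies; each gives that median and the median of how far the bonds have come at the saddle points: 273 steps of the kind a 1,3-dipolar cycloaddition of a nitrile imine to an alkene: -56.0 kcal/mol, 23%; this step's own class, 251 steps: -30.8 kcal/mol, 33%; 54 steps of the kind an ester pyrolysis (syn elimination of an acid from a carboxylic or carbonic ester): +9.6 kcal/mol, 53%. In 97 of every 100 steps of this step's class the bond that stands in C8-C5's place is further along at the saddle point than the one in C2-O4's, in 0 the other way round; in 3 the two are level or no call can be made; in this step C8-C5 is the further along. On a next step of this step's class allow for 11 points to either side of the class's median: eight of ten or more of its steps lie within that; less far the more downhill that next step is.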